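Student: For `c1csc([C:2]#[N+:8][O-:6])c1.C[CH:3]=[S:1]>>C[C@@H:3]1[O:6][N:8]=[C:2](c2cccs2)[S:1]1`, which bonds change, and how high is the barrier?

Tutor: Begin with the frontier orbitals, and give the two molecules names: partner A is `[O-:6][N+:8]#[C:2]c1cccs1`, which bears C2, O6 and N8, and partner B is `C[CH:3]=[S:1]`, which bears S1 and C3. Partner A has the HOMO of partner A at -6.3 eV at B3LYP-D3(BJ)/def2-SVP and the LUMO of partner A at -1.7 eV at B3LYP-D3(BJ)/def2-SVP. Partner B has the HOMO of partner B at -6.0 eV at B3LYP-D3(BJ)/def2-SVP and the LUMO of partner B at -2.1 eV at B3LYP-D3(BJ)/def2-SVP. Now pair the filled orbital of each partner with the empty orbital of the other: the gap from the HOMO of partner A to the LUMO of partner B at B3LYP-D3(BJ)/def2-SVP, 4.2 eV, and the gap from the HOMO of partner B to the LUMO of partner A at B3LYP-D3(BJ)/def2-SVP, 4.3 eV, are about the same. Which partner gives electrons to which? Keep that question for the transition state, and read the drawing now.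

As drawn, from left to right, this step is a 1,3-dipolar cycloaddition of a nitrile oxide to a thiocarbonyl group.

Which ends meet? C2 takes S1, and O6 takes C3, so two bonds form, C2-S1 and O6-C3. The atoms O6, N8, C2, S1 and C3 make up the five-membered ring of the product. What sits on the reacting atoms? The thiophene ring stands on C2, and C3 carries a methyl group and a hydrogen. S1-C3 drops to a single bond. C2-N8, drawn triple in partner A, is drawn double in the product.

How long are the new bonds at the saddle point? The optimised structure has 2.47 Å for C2-S1 and 2.28 Å for O6-C3 at the transition state. In the finished ring one finds C2-S1 measuring 1.78 Å at the product end of the path and O6-C3 measuring 1.43 Å. For what comes next, by bond order is meant the Wiberg bond order in the IAO basis, by charge the IAO charge, at B3LYP-D3(BJ)/def2-SVP. How far has each new bond come? The bond order of C2-S1 at the transition state, 0.26, and that of O6-C3, 0.24, are about the same. The two forming bonds have made 25% of their change in bond order on average at the transition state, and the calculation assigns a synchronicity of 0.98 at the transition state. The neighbouring bonds in the same structure show a bond order of 2.09 for C2-N8 at the transition state, a bond order of 1.63 for S1-C3 and a bond order of 1.40 for O6-N8. Where on the way from reactants to product does this structure lie? The transition state is early, and the path has a single stage.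

Back to the open question of the electrons: partner A has given up 0.03 e of charge at the transition state, and partner B has taken up 0.03 e of charge at the transition state.

That leaves your second question, the height of the barrier, and with it the end point of the step. Unless something else is named, an energy here is an electronic energy at M06-2X/def2-TZVP on geometries from B3LYP-D3(BJ)/def2-SVP in the gas phase and a barrier is counted from the separated molecules. The calculation gives a 5.4 kcal/mol barrier at M06-2X/def2-TZVP//B3LYP-D3(BJ)/def2-SVP in the gas phase, in electronic energy, above the separated molecules. The step ends with a -47.0 kcal/mol reaction energy at M06-2X/def2-TZVP//B3LYP-D3(BJ)/def2-SVP in the gas phase, in electronic energy, between the separate, relaxed molecules of the two sides.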